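The ring of atoms in which the bonds change belongs to the reaction `Clc1ccc([C@@H:5]([C:8]#[CH:4])[O:6][CH:9]=[CH2:1])cc1>>Clc1ccc([CH:5]=[C:8]=[CH:4][CH2:1][CH:9]=[O:6])cc1`, and at the saddle point it has six members: C1, C9, O6, C5, C8 and C4. As drawn, from left to right, this step is a propargyl Claisen-type [3,3]-sigmatropic rearrangement to an allene.

The reactant `[CH:4]#[C:8][C@@H:5]([O:6][CH:9]=[CH2:1])c1ccc(Cl)cc1` holds these six atoms as an open chain, with C1 and C4 at its two ends. C1 is a methylene end, doubly bonded to C9. C9 carries one hydrogen and is joined to O6, so C1, C9 and O6 make up a vinyl ether unit. O6 links C9 to C5. C5 is the one saturated carbon of the chain: it carries one hydrogen, the chlorophenyl ring and C8, and it is drawn with a defined configuration. The chlorine stands para to C5 on that aryl ring. C8 bears no hydrogen and is triply bonded to C4, and C4 carries one hydrogen, so the alkyne is terminal.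

The product `[O:6]=[CH:9][CH2:1][CH:4]=[C:8]=[CH:5]c1ccc(Cl)cc1` contains the same atoms, connected differently, and is an isomer of the reactant. Its chain runs from C5 through C8, C4, C1 and C9 to O6. One bond forms and one breaks: C1-C4 forms between the two ends of the chain, and O6-C5 breaks. Four further bonds of the chain change order. C9-O6 rises to a double bond and is the carbonyl of an aldehyde, with C9 still carrying its hydrogen. C1-C9 drops to a single bond, and C1 becomes a methylene bridge between C4 and the aldehyde carbon. C5-C8 rises to a double bond. The triple bond C8-C4 is drawn as a double bond in the product. C5, C8 and C4 thus form the allene, with C8 at its centre bearing no substituent. At one end of the allene, C5 carries its hydrogen and the chlorophenyl ring; at the other, C4 carries its hydrogen and the methylene bridge. The aryl ring and its chlorine are drawn alike on both sides of the reaction.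

At B3LYP-D3(BJ)/def2-SVP in the gas phase: electronic energies, counted from the minimum at the reactant end of the path; a bond's progress is the share made of its change in Wiberg bond order between the path's two ends. The step has a barrier of 22.8 kcal/mol and a reaction energy of -29.1 kcal/mol. The saddle point has C1-C4 at 2.44 Å (bond order 0.23) and O6-C5 at 1.90 Å (bond order 0.44). 38%: so far, on the mean, the two forming and breaking bonds have come at the saddle point; over 120 steps of the class, computed alike, the median is 38%, and the middle eight tenths run from 32% to 41%: this step lies inside that span. Of these steps the half with a reaction energy of -24.9 kcal/mol or under has its saddle points at a median of 37%, the other half at 40%: in this class the bonds have come less far at the saddle points of the more downhill steps; this step is of the more downhill half. Three classes, computed alike and ordered by their median reaction energies, each with that median and, behind it, the median of how far the bonds have come at its saddle points: 145 steps of the kind a 1,3-dipolar cycloaddition of an azide to an alkyne: -66.6 kcal/mol, 22%; this step's own class, 120 steps: -24.9 kcal/mol, 38%; 34 steps of the kind a Nazarov cyclisation: -2.8 kcal/mol, 45%.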